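Let me start with what the forecaster had. It could see the structures, the bonds that change, the level and the medium. It could see no number of the calculation. The reaction as drawn is this: `CO[C:9]1=[CH:2][C@H:4](c2ccccc2)[S:5](=O)(=O)[CH2:6]1>>CO[C:9](/[CH:2]=[CH:4]/c1ccccc1)=[CH2:6].O=[S:5]=O`. As drawn, from left to right, this step is a cheletropic loss of sulfur dioxide from a 3-sulfolene to a diene.

I read the reactant ring atom by atom. It has five members: C9, C2, C4, S5 and C6. S5 bears two oxygens. C2 and C9 share the ring double bond. C9 bears the methoxy group. C4 bears the phenyl ring and a hydrogen. C6 is a methylene. Two bonds break, C4-S5 and C6-S5, and both run to the same sulfur. The carbon chain stays whole, with C6, C9, C2 and C4 still linked in that sequence. In the drawn product, C4-C2 rises to a double bond, C9-C6 rises to a double bond, and C2-C9 drops to a single bond. S5 leaves with its two oxygens.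

Now I retrace the forecaster's reasoning. The forecaster judged that C4 and C6 differed a great deal. It reasoned that the phenyl ring would take up the radical or partial-charge character developing at C4. It expected C4-S5 to stretch further than C6-S5, the bond at the plain methylene. The forecaster expected both bonds to stretch beyond a normal carbon-sulfur single bond and stop short of severing. The forecaster reasoned that an unsubstituted ring of this kind would need forcing heat. It thought that the weakening at C4 should trim that barrier noticeably. It thought that the methoxy group on C9 should trim it further by helping the developing pi system. It concluded that the transition state would be central, with both bonds stretched incompletely and the new pi bonds partly developed.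

I turn to the calculation. The saddle point has a single imaginary frequency of 224i cm-1. The path runs in one stage.

How far has the bond at C4 stretched? The optimised structure has C4-S5 at 1.88 Å at the reactant end of the path. Next comes C4-S5 at 2.40 Å at the transition state. The forecast of 2.55 Å for C4-S5 came out 0.15 Å too long, which counts as a hit.

What about the bond at the methylene? The same path starts with C6-S5 at 1.84 Å at the reactant end of the path. Then comes C6-S5 at 2.04 Å at the transition state. The forecast of 2.25 Å for C6-S5 came out 0.21 Å too long.

I want to know how far each bond has changed, and lengths are one view of that. By bond order is meant the Wiberg bond order in the IAO basis, by charge the IAO charge, at B3LYP-D3(BJ)/def2-SVP. The two breaking bonds show C4-S5 with a bond order of 0.29 at the transition state and C6-S5 with a bond order of 0.53. The carbon chain carries C4-C2 with a bond order of 1.32, C9-C6 with a bond order of 1.17 and C2-C9 with a bond order of 1.47.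

I put these on a common scale. C4-S5 stands at 58% of its change in bond order. In the same way, C6-S5 stands at 32% of its change in bond order. At the transition state, C6-S5 is less advanced than C4-S5. I note the motion over the saddle as well: of the stretching of the two breaking bonds in the imaginary mode, C4-S5 makes up 60%. Averaging the two bonds, the two breaking bonds have made 45% of their change in bond order on average at the transition state. The calculation adds a synchronicity of 0.71 at the transition state.

I check the sulfur too, and set two charges side by side: S5 with a charge of 1.90 e at the reactant end of the path and S5 with a charge of 1.55 e at the transition state.

Now the look of the transition state. The blind forecast that the transition state would be central holds: this is a central transition state.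

Energy remains. Barriers are counted from the minimum at the reactant end of the path; unless something else is named they are given in free energy (harmonic, 1 atm), in the gas phase, at ωB97M-V/def2-TZVP//B3LYP-D3(BJ)/def2-SVP. The overall step comes with a 1.3 kcal/mol reaction energy in free energy (harmonic, 1 atm) between the minima at the two ends of the path at ωB97M-V/def2-TZVP//B3LYP-D3(BJ)/def2-SVP in the gas phase.

How high is the climb? The calculation gives a barrier of 23.8 kcal/mol in free energy (harmonic, 1 atm) above the minimum at the reactant end of the path at ωB97M-V/def2-TZVP//B3LYP-D3(BJ)/def2-SVP in the gas phase. The blind forecast of 28.0 kcal/mol for the barrier in free energy (harmonic, 1 atm) above the minimum at the reactant end of the path at ωB97M-V/def2-TZVP//B3LYP-D3(BJ)/def2-SVP in the gas phase came out 4.2 kcal/mol too high.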